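`C=C/[N:6]=[CH:8]\[C:5](N)=O`

C5-N6 and C5-C8 are the two bonds to watch, one to be made and one to be broken, and you can read both off the step as drawn: `C=C/[N:6]=[CH:8]\[C:5](N)=O>>[H]/[C-:8]=[N+:6](/C=C)[C:5](N)=O`. The bonds that change in this step: a carbon-nitrogen bond forms and a carbon-carbon bond breaks; the members of its class, steps that start from one molecule, drawn from two public data sets and recomputed here, share this pattern. In the steps of one class the same bonds change and the same ones share an atom; the members have at most 10 non-hydrogen atoms.

What is the reactant? Read it from the left: a vinyl group on N6, a double bond from N6 to C8, and on C8 a hydrogen and a primary amide group, whose carbonyl carbon is C5. You are looking at an imine with seven non-hydrogen atoms, and it reacts alone, with no partner. What sits at the reacting atoms? C5 bears the carbonyl oxygen and the amino group, and its third neighbour is C8. N6 has two neighbours, the vinyl carbon and C8, and carries no formal charge. C8 has three neighbours: N6, C5 and its hydrogen.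

Which way do the two bonds go? The C5-C8 bond breaks and the C5-N6 bond forms. What is new in the product? N6 now has three neighbours, the vinyl carbon, C5 and C8, and bears a formal positive charge; C8 has N6 and its hydrogen as its neighbours and bears a formal negative charge. Does the molecule carry a net charge? The two formal charges stand on adjacent atoms and cancel, so the product is a neutral isomer of the reactant.

Both barriers count from the minimum at the reactant end of the path, at B3LYP-D3(BJ)/def2-SVP, with geometries and harmonic frequencies of that level, as an ideal gas at 298.15 K and 1 atm; in this class one molecule passes through the saddle point. Zero-point energy, thermal enthalpy and entropy all change on the way up; the first two changes, and minus the temperature times the third, make the electronic barrier a free energy of activation. For this step the calculation gives 96.4 kcal/mol in electronic energy and 93.9 kcal/mol in free energy: its correction is -2.5 kcal/mol. Over 250 counted steps of the class: a median correction of -2.0 kcal/mol, -3.3 kcal/mol to -1.3 kcal/mol for four in five; this step's correction lies inside that range. Taking 2.0 kcal/mol off the electronic barrier of each of these steps gave the one in free energy to within 1.3 kcal/mol in at least four cases in five: the margin to keep. 96.4 kcal/mol less 2.0 kcal/mol leaves 94.4 kcal/mol; computed: 93.9 kcal/mol; the gap, 0.5 kcal/mol, lies inside the margin.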